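Two bonds have to be made in `C[C:1]#[N+:8][N-:7]c1ccccc1.Cl[C:9]#[CH:6]>>C[c:1]1[n:8][n:7](-c2ccccc2)[cH:6][c:9]1Cl`: C1-C9 and N7-C6. No atom leaves either molecule. C1 carries the methyl group, N7 carries the phenyl ring and a formal negative charge, and N8, between them, carries a formal positive charge. On the other partner, C9 bears the chlorine and C6 bears the hydrogen. C1-N8 and C9-C6 are drawn as triple bonds on the left. The product on the right is a five-membered ring of C1, N8, N7, C6 and C9. The step drawn here, read from left to right, is a 1,3-dipolar cycloaddition of a nitrile imine to an alkyne.

Where do the geometries come from? The saddle point and the minima on both sides were optimised at B3LYP-D3(BJ)/def2-SVP. Every other level here is a single point on those geometries. Two questions stay open: how high is the barrier, and how far does its number differ from level to level?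

What does the level of the geometries give? What follows is electronic energy at B3LYP-D3(BJ)/def2-SVP in the gas phase, with each barrier counted from the separated molecules, wherever nothing else is named. The calculation places the saddle point at a barrier of 3.9 kcal/mol in electronic energy above the separated molecules at B3LYP-D3(BJ)/def2-SVP in the gas phase. Between the two sides of the step it finds a -112.3 kcal/mol reaction energy in electronic energy between the separate, relaxed molecules of the two sides at B3LYP-D3(BJ)/def2-SVP in the gas phase.

What happens when only the basis set is exchanged? The single point with the other basis set gives a barrier of 2.2 kcal/mol in electronic energy above the separated molecules at B3LYP-D3(BJ)/6-31G(d)//B3LYP-D3(BJ)/def2-SVP in the gas phase. From B3LYP-D3(BJ)/def2-SVP to B3LYP-D3(BJ)/6-31G(d)//B3LYP-D3(BJ)/def2-SVP the barrier, counted from the separated molecules, falls by 1.7 kcal/mol; both barriers are in electronic energy in the gas phase. The same structures yield a -115.1 kcal/mol reaction energy in electronic energy between the separate, relaxed molecules of the two sides at B3LYP-D3(BJ)/6-31G(d)//B3LYP-D3(BJ)/def2-SVP in the gas phase.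

And when only the functional is exchanged, on the original basis set? This single point gives a barrier of 3.9 kcal/mol in electronic energy above the separated molecules at PBE0-D3(BJ)/def2-SVP//B3LYP-D3(BJ)/def2-SVP in the gas phase. From B3LYP-D3(BJ)/def2-SVP to PBE0-D3(BJ)/def2-SVP//B3LYP-D3(BJ)/def2-SVP the barrier, counted from the separated molecules, moves by 0.0 kcal/mol: the two values count as about the same; both barriers are in electronic energy in the gas phase. For the two sides of the step, the calculation arrives at a -122.4 kcal/mol reaction energy in electronic energy between the separate, relaxed molecules of the two sides at PBE0-D3(BJ)/def2-SVP//B3LYP-D3(BJ)/def2-SVP in the gas phase.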